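Look at what is drawn here, and ask what sits on the atoms that react: `[CH3:4][OH:7].N#Cc1cccc([N:3]=[CH2:2])c1>>[CH2:4]=[O:7].N#Cc1cccc([NH:3][CH3:2])c1`. As drawn, from left to right, this step is an uncatalysed transfer of two hydrogens from an alcohol to an imine.

What do you have on the left? First comes methanol, whose carbon C4 carries three hydrogens, H4 among them, and whose oxygen O7 carries H7. Beside it stands an imine, whose methylene end C2 has two hydrogens and a double bond to N3. What else sits on N3? An aromatic ring, and that ring bears a cyano group meta to N3.

Now, which bonds change? H7 passes from O7 to N3: the O7-H7 bond breaks and the H7-N3 bond forms. H4 passes from C4 to C2: the H4-C4 bond breaks and the H4-C2 bond forms. What becomes of the two heavy-atom pairs? C4-O7 rises to a double bond, and C2-N3 drops to a single bond. On the right you find formaldehyde and an aromatic amine whose nitrogen carries a methyl group.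

All barriers rest on electronic energies from B3LYP-D3(BJ)/def2-SVP; each barrier stands above the separated molecules; no structure was relaxed in a solvent model: each such model acts on the gas-phase geometries as they are. For this step the calculation gives a barrier of 17.0 kcal/mol in the gas phase and of 18.8 kcal/mol in a conductor-like polarizable continuum model of acetonitrile: a change of +1.8 kcal/mol. With 167 steps of this class counted, the same change of medium shifts the barrier by +1.3 kcal/mol in the median, and by +0.6 kcal/mol to +1.9 kcal/mol in eight of ten; this step is one of the counted; it lies within that span. Turning to a further step of this class, to get the barrier in the conductor-like model of acetonitrile, add 1.3 kcal/mol to the one in the gas phase, plus or minus 0.7 kcal/mol, the span's greatest distance from the median; the margin speaks of the shift alone and leaves open whether the continuum model is right; more than half of the median shift is margin here (0.7 kcal/mol of 1.3 kcal/mol): the direction carries to a further step, the size much less so. This step's barrier by the rule is 17.0 kcal/mol plus 1.3 kcal/mol, which is 18.3 kcal/mol; computed in the conductor-like model of acetonitrile, the barrier is 18.8 kcal/mol, so that 0.5 kcal/mol lies between the two, inside the margin; the barrier in the gas phase, left as it is, lies 1.8 kcal/mol from the value computed in the conductor-like model of acetonitrile. On the same geometries the more reliable ωB97M-V/def2-TZVP gives this step a gas-phase barrier of 28.8 kcal/mol.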